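`O=[C:8]1[CH:4]=[C:3](c2ccccc2)[C@H:9]1C1CC1`

Look at what sits around the reacting atoms, and you find a phenyl group on C3, a cyclopropyl group on C9, and a carbonyl group at C8, right next to C9. The reaction as drawn: `O=[C:8]1[CH:4]=[C:3](c2ccccc2)[C@H:9]1C1CC1>>O=[C:8]=[CH:4]/[C:3](c1ccccc1)=[CH:9]\C1CC1`. The step drawn here, read from left to right, is an electrocyclic ring opening of a cyclobutenone to a vinylketene. What is the reactant? It is a four-membered ring of C8, C4, C3 and C9, with a double bond between C4 and C3. C9 is the one saturated carbon of that ring: it carries a hydrogen and the cyclopropyl group, and it is a stereocentre. C4 carries one hydrogen. Which bond breaks? It is C8-C9, the single bond between the carbonyl carbon and that stereocentre. What is new in the product? C8-C4 rises to a double bond, and C8 now bears two double bonds, one to oxygen and one to C4. C3-C9 rises to a double bond, with the phenyl group on C3 and the cyclopropyl group on C9, and C4-C3 drops to a single bond. Both barriers count from the reactant at its lowest located minimum, at B3LYP-D3(BJ)/def2-SVP in the gas phase, with geometries and harmonic frequencies of that level; in this class one molecule passes through the saddle point. No vibration is ever at rest; what all of them keep at absolute zero is the zero-point energy, and its change enters the barrier. -1.9 kcal/mol: that is the correction of this step, whose barrier is 28.2 kcal/mol in electronic energy and 26.3 kcal/mol with zero-point energy. 649 steps of the class are counted: their median correction is -1.7 kcal/mol, and four of five run from -1.9 kcal/mol to -1.5 kcal/mol; this step's correction lies at the lower end of that range. For a further step of the class: its electronic barrier less 1.7 kcal/mol, margin 0.2 kcal/mol: enough in at least four of five counted steps. The rule's answer for this step is 26.5 kcal/mol, the calculated barrier 26.3 kcal/mol; they part by 0.2 kcal/mol: inside the margin.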